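Notes to self, dihydrogen loss from `OC(O)=CC(O)O`. Start at the reactant end, with every bond still as drawn. With labels the molecule is `O[C:4]([OH:7])=[CH:2][CH:1](O)O`. C1 is the carbon that carries two hydroxyl groups and the hydrogen H1. C1 is singly bonded to C2, and C2 is doubly bonded to C4. C4 carries two hydroxyl groups as well, and one of them is O7 with its hydrogen H7. The chain to keep in view is H1, C1, C2, C4, O7, H7.

The products are `O=C(O)C=C(O)O` and `[H][H]`; the whole reaction reads `O[C:4]([OH:7])=[CH:2][CH:1](O)O>>O[C:4](=[O:7])[CH:2]=[C:1](O)O.[H][H]`. Reading the two sides against each other gives the bookkeeping. C1-H1 breaks. O7-H7 breaks. H7-H1 forms, and that pair of hydrogens leaves as the second product. In the carbon skeleton the double bond moves over: C1-C2 rises to a double bond, C4-C2 drops to a single bond, and C4-O7 rises to a double bond, which leaves a carboxylic acid group at C4. One bond forms and two break. At the transition state the reacting atoms close a ring of six atoms, which is the chain above with its two hydrogen ends joined.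

Questions to carry along the path. Is there an intermediate on the way, or does everything happen in one go? Where on the path does the transition state lie? How do the two bonds of H7 stand against each other there? How high is the barrier?

Conventions, so that I do not have to look them up again: the bond orders are of Wiberg's kind, in the IAO basis, and energies are given in electronic energy at B3LYP-D3(BJ)/def2-SVP in the gas phase, unless something else is named, and a barrier is counted from the minimum at the reactant end of the path.

On the number of stages, the path has a single stage.

Now walk along it. The thing to look at on the way up is the three bonds that involve the two hydrogens. The calculation finds that 24% into the stretch of the path in which the bonds change, the electronic energy at B3LYP-D3(BJ)/def2-SVP in the gas phase stands at 42.9 kcal/mol above the minimum at the reactant end of the path; H7-H1 is 1.11 Å long (bond order 0.28), C1-H1 is 1.55 Å long (0.49), O7-H7 is 1.14 Å long (0.55).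

Next question is the position of the top, and the transition state lies at 34% of the stretch of the path in which the bonds change. Looked at through the bonds, judged by how far the bond changes have come, the transition state is central. H7 is the atom that is handed from oxygen to hydrogen, and for its two bonds at the transition state, O7-H7 and H7-H1 are about equally far along.

The height at that top comes out as a barrier of 45.5 kcal/mol in electronic energy above the minimum at the reactant end of the path at B3LYP-D3(BJ)/def2-SVP in the gas phase. A single point on the same geometry yields a barrier of 51.0 kcal/mol in electronic energy above the minimum at the reactant end of the path at ωB97M-V/def2-TZVP//B3LYP-D3(BJ)/def2-SVP in the gas phase.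

For my own map I also keep the midpoints of these three bonds. C1-H1 is half changed at 26% of the stretch of the path in which the bonds change. O7-H7 is half changed at 36% of that stretch, and H7-H1 is half changed at 37% of that stretch.

What remains is the product side. The thing to check there is the distance of the two hydrogens from each other, from C1 and from O7. Close to the end, 93% into the stretch of the path in which the bonds change, the electronic energy at B3LYP-D3(BJ)/def2-SVP in the gas phase stands at 23.1 kcal/mol above the minimum at the reactant end of the path; H7-H1 is 0.77 Å long (bond order 0.90), C1-H1 is 2.25 Å long (0.02), O7-H7 is 1.77 Å long (0.07).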